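Two bonds are at stake in `C[C@@H:8]([CH:4]=[CH2:1])[CH2:6][C:7](C(F)(F)F)=[CH2:5]>>C/[CH:8]=[CH:4]/[CH2:1][CH2:5][C:7](C(F)(F)F)=[CH2:6]`: C1-C5 forms and C8-C6 breaks. The step drawn here, read from left to right, is a Cope rearrangement. The drawn structures show what else has to happen around those two bonds. C1-C4 drops to a single bond and C4-C8 rises to a double bond, with the methyl group staying on C8. C7-C5 drops to a single bond and C6-C7 rises to a double bond, with the trifluoromethyl group staying on C7.

The saddle point and the minima on both sides were optimised at B3LYP-D3(BJ)/def2-SVP in the gas phase, and at that saddle point the reacting atoms form a ring of six atoms, a boat. Every other level discussed here is a single point on those same structures. How high is the barrier of this step at each level? How far does the value at the geometry's own level lie from the value with another basis set, and from the values with other functionals? And where does the product lie relative to the reactant at each of them?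

For what follows, unless the sentence names something else, read every energy as electronic energy at B3LYP-D3(BJ)/def2-SVP in the gas phase and every barrier as measured from the reactant at its lowest located minimum.

The first comparison touches the basis set alone: going from B3LYP-D3(BJ)/def2-SVP to B3LYP-D3(BJ)/def2-TZVP//B3LYP-D3(BJ)/def2-SVP, in electronic energy in the gas phase, moves the barrier, counted from the reactant at its lowest located minimum, by 0.5 kcal/mol: the two values count as about the same. The second touches the functional alone: going from B3LYP-D3(BJ)/def2-SVP to PBE0-D3(BJ)/def2-SVP//B3LYP-D3(BJ)/def2-SVP, in electronic energy in the gas phase, raises the barrier, counted from the reactant at its lowest located minimum, by 2.4 kcal/mol. The third level has another functional and another basis set: going from B3LYP-D3(BJ)/def2-SVP to M06-2X/6-31G(d)//B3LYP-D3(BJ)/def2-SVP, in electronic energy in the gas phase, raises the barrier, counted from the reactant at its lowest located minimum, by 5.1 kcal/mol.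

Now the barriers themselves, beginning from the geometry's own level, where the calculation gives a barrier of 36.8 kcal/mol in electronic energy above the reactant at its lowest located minimum at B3LYP-D3(BJ)/def2-SVP in the gas phase. Beside it stands a barrier of 36.3 kcal/mol in electronic energy above the reactant at its lowest located minimum at B3LYP-D3(BJ)/def2-TZVP//B3LYP-D3(BJ)/def2-SVP in the gas phase. Next comes a barrier of 39.2 kcal/mol in electronic energy above the reactant at its lowest located minimum at PBE0-D3(BJ)/def2-SVP//B3LYP-D3(BJ)/def2-SVP in the gas phase. The series closes with a barrier of 41.9 kcal/mol in electronic energy above the reactant at its lowest located minimum at M06-2X/6-31G(d)//B3LYP-D3(BJ)/def2-SVP in the gas phase.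

The step as a whole remains, from reactant to product, taken in the same sequence of levels. It opens with a reaction energy of -2.2 kcal/mol in electronic energy between the reactant and the product, each at its lowest located minimum at B3LYP-D3(BJ)/def2-SVP in the gas phase. Then stands a reaction energy of -2.0 kcal/mol in electronic energy between the reactant and the product, each at its lowest located minimum at B3LYP-D3(BJ)/def2-TZVP//B3LYP-D3(BJ)/def2-SVP in the gas phase. The remaining two entries are a reaction energy of -2.5 kcal/mol in electronic energy between the reactant and the product, each at its lowest located minimum at PBE0-D3(BJ)/def2-SVP//B3LYP-D3(BJ)/def2-SVP in the gas phase and a reaction energy of -1.8 kcal/mol in electronic energy between the reactant and the product, each at its lowest located minimum at M06-2X/6-31G(d)//B3LYP-D3(BJ)/def2-SVP in the gas phase.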